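The question: when `CC[C:7]#[N+:1][N-:6]C` meets `CO/[CH:3]=[CH:9]/C`, how high is the barrier of each of the two ways of joining them, and what sets their transition states apart?

The answer starts from the fork. Both paths begin from these same two molecules, and they differ in which carbon of the double bond goes to which end of the other molecule. In the molecule with two nitrogens, C7 carries the ethyl group and a triple bond to N1. N1 is drawn with a plus sign and is joined to N6, which is drawn with a minus sign and carries a methyl group. C7 and N6 are the two ends of this chain of three atoms, with N1 in the middle. In the other molecule, C3 carries the methoxy group and C9 carries a methyl group, and these two carbons share a double bond. Each end of the chain takes one carbon of that double bond, and two pairings are open.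

The methoxy-bearing carbon at carbon path is drawn as `CC[C:7]#[N+:1][N-:6]C.CO/[CH:3]=[CH:9]/C>>CC[C:7]1=[N:1][N:6](C)[C@H:9](C)[C@H:3]1OC`. Here C7-C3 forms and N6-C9 forms. In this product the methoxy group stands on the ring carbon joined to C7, and the ring carbon joined to N6 carries the methyl group.

The methoxy-bearing carbon at nitrogen path is drawn as `CC[C:7]#[N+:1][N-:6]C.CO/[CH:3]=[CH:9]/C>>CC[C:7]1=[N:1][N:6](C)[C@@H:3](OC)[C@@H:9]1C`. Here C7-C9 forms and N6-C3 forms. In this product the methoxy group stands on the ring carbon joined to N6, and the ring carbon joined to C7 carries the methyl group.

Two bonds form on each path, and each product holds a five-membered ring of C7, N1, N6, C3 and C9. On each path C3-C9 drops to a single bond. C7-N1 is drawn triple at the start and double in each product, and the ethyl group stays on C7.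

Two measures are needed from here on: by bond order is meant the Wiberg bond order in the IAO basis, by charge the IAO charge, at B3LYP-D3(BJ)/def2-SVP. Three questions are open. How far have the new bonds come at each transition state? How high is each barrier? How is charge spread over the reacting atoms at each transition state?

At each transition state the reacting atoms form a ring of five atoms. Take the new bonds of the pairing drawn with C3 at C7: C7-C3 has made 28% of its change in bond order at the transition state of the methoxy-bearing carbon at carbon path, and N6-C9 has made 22% of its change in bond order. Now the rival pairing: C7-C9 has made 26% of its change in bond order at the transition state of the methoxy-bearing carbon at nitrogen path, and N6-C3 has made 16% of its change in bond order. Where do these points lie on the way from the molecules to the ring? The transition state is early in both paths.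

The heights of the barriers come next, and for them here the level is ωB97M-V/def2-TZVP//B3LYP-D3(BJ)/def2-SVP in the gas phase, energies are told in electronic energy and a barrier is measured from the separated molecules, save where something else is named. For the two transition states, from the methoxy-bearing carbon at nitrogen path to the methoxy-bearing carbon at carbon path the barrier in electronic energy above the separated molecules at ωB97M-V/def2-TZVP//B3LYP-D3(BJ)/def2-SVP in the gas phase goes up by 1.2 kcal/mol, from 8.9 kcal/mol to 10.1 kcal/mol. On these two barriers, the methoxy-bearing carbon at nitrogen path is favoured over the methoxy-bearing carbon at carbon path, of the paths computed.

What, then, does the spread of charge look like at the two saddle points? The two ends of the chain hold 0.03 e on C7 at the transition state of the methoxy-bearing carbon at carbon path and -0.25 e on N6. The carbons of the former double bond hold 0.04 e on C3 and -0.18 e on C9. In the rival pairing, the ends of the chain hold 0.01 e on C7 at the transition state of the methoxy-bearing carbon at nitrogen path and -0.27 e on N6. The carbons of the former double bond hold 0.08 e on C3 and -0.22 e on C9.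

Next come the two ring products, each set against the starting molecules: the reaction energy in electronic energy between the separate, relaxed molecules of the two sides at ωB97M-V/def2-TZVP//B3LYP-D3(BJ)/def2-SVP in the gas phase on the methoxy-bearing carbon at carbon path, -67.6 kcal/mol, is higher than that on the methoxy-bearing carbon at nitrogen path, -70.8 kcal/mol.

The geometries have barriers of their own, and the pair reads side by side like this: the barrier in electronic energy above the separated molecules at B3LYP-D3(BJ)/def2-SVP in the gas phase on the methoxy-bearing carbon at nitrogen path, 4.9 kcal/mol, is lower than that on the methoxy-bearing carbon at carbon path, 6.3 kcal/mol.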